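Faced with `C/[CH:6]=[CH:3]\CC#N.Clc1ccc([C:5](=[O:2])[O:4][OH:1])cc1>>C[C@H:6]1[C@@H:3](CC#N)[O:1]1.Clc1ccc([C:5]([OH:2])=[O:4])cc1`, the forecaster thought that the oxygen O1 would be delivered to C3 and C6. As drawn, from left to right, this step is an epoxidation of an alkene by a peracid (the Prilezhaev reaction). Partner A is `C/[CH:6]=[CH:3]\CC#N`, which bears C3 and C6, and partner B is `[O:2]=[C:5]([O:4][OH:1])c1ccc(Cl)cc1`, which bears O1, O2, O4, C5 and H1.

What does the drawing fix before any reasoning starts? The methyl group stands on C6 and the cyanomethyl group stands on C3. In partner B, O1 is bonded to O4 and to H1, while O2 is the carbonyl oxygen on C5. Comparing the two sides of the arrow gives the list of changes: C6-O1 and C3-O1 form, O1-O4 breaks, O1-H1 breaks and H1-O2 forms.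

How should O1 sit between the two alkene carbons? The forecaster reasoned that the methyl group on C6 would donate electron density and support a partial positive charge on that carbon. It expected the cyano group to pull electron density through one saturated carbon and make C3 somewhat poorer. The forecaster concluded that O1 would sit unsymmetrically and slightly farther from C6. It guessed a figure for C6-O1 from that placing.

What should become of H1 by the saddle point? The forecaster expected the transfer of this hydrogen to O2 to trail the transfer of the oxygen. It reasoned that H1 would still be essentially bonded to O1, with O1-H1 only mildly stretched.

Where on the path should the saddle point lie? The forecaster reasoned that the forming carbon-oxygen bonds would still be long there. It expected O1-O4 to be only moderately lengthened and the proton transfer to have barely started. The forecaster concluded that the transition state would lie early.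

How high should the step be? The forecaster reasoned from a disubstituted alkene with a mildly withdrawing cyano group meeting an activated peracid. It guessed a single figure for the barrier above the separated reactants.

What kind of path joins the two sides in the calculation? The path runs in one stage, and its saddle point carries a single imaginary frequency of 441i cm-1.

How high is that saddle point? Unless the sentence names something else, read every energy as electronic energy at ωB97M-V/def2-TZVP on geometries from B3LYP-D3(BJ)/def2-SVP in the gas phase and every barrier as measured from the separated molecules. Keeping the structures of the saddle point and of the minima on both sides as B3LYP-D3(BJ)/def2-SVP gave them, the barrier in electronic energy above the separated molecules in the gas phase is 11.0 kcal/mol at B3LYP-D3(BJ)/def2-SVP, 13.0 kcal/mol at B3LYP-D3(BJ)/def2-TZVP, 24.3 kcal/mol at M06-2X/6-311+G(d,p), 22.4 kcal/mol at ωB97X-D/def2-TZVP and 22.4 kcal/mol at ωB97M-V/def2-TZVP. The blind forecast of 16.0 kcal/mol for the barrier in electronic energy above the separated molecules at ωB97M-V/def2-TZVP//B3LYP-D3(BJ)/def2-SVP in the gas phase was 6.4 kcal/mol too low. Set against that climb stands a -53.0 kcal/mol reaction energy in electronic energy between the separate, relaxed molecules of the two sides at ωB97M-V/def2-TZVP//B3LYP-D3(BJ)/def2-SVP in the gas phase.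

How does the cost divide between the two molecules? The 1.6 kcal/mol of electronic energy to distort partner A, the 27.2 kcal/mol of electronic energy to distort partner B and the electronic interaction energy of -17.8 kcal/mol between them add up to the barrier of 11.0 kcal/mol in electronic energy above the separated molecules at B3LYP-D3(BJ)/def2-SVP in the gas phase.

Which pair of frontier orbitals lies closer? The gap from the HOMO of partner A to the LUMO of partner B at B3LYP-D3(BJ)/def2-SVP, 5.3 eV, is smaller than the gap from the HOMO of partner B to the LUMO of partner A at B3LYP-D3(BJ)/def2-SVP, 7.1 eV.

What does a continuum around the molecules do to the height? Going from the gas phase to a conductor-like polarizable continuum model of acetonitrile at B3LYP-D3(BJ)/def2-SVP, in electronic energy, lowers the barrier, counted from the separated molecules, by 1.1 kcal/mol. Going from the gas phase to the SMD (solvation model based on density) continuum model of acetonitrile at B3LYP-D3(BJ)/def2-SVP, in electronic energy, moves the barrier, counted from the separated molecules, by 0.7 kcal/mol: the two values count as about the same.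

Now the geometry, beginning with the two new bonds to oxygen. The optimised structure has C3-O1 measuring 1.99 Å at the transition state and C6-O1 measuring 2.21 Å. The forecast of 2.08 Å for C6-O1 was 0.13 Å too short, which counts as a hit.

The peroxy hydrogen comes next. Its bond to oxygen shows O1-H1 measuring 0.99 Å at the reactant end of the path and O1-H1 measuring 1.01 Å at the transition state. The forecast of 1.08 Å for O1-H1 was 0.07 Å too long, which counts as a hit.

That leaves the two other bonds on the list. The saddle point has O1-O4 measuring 1.83 Å and H1-O2 measuring 1.60 Å.

Bond orders take up the last question, and here bond orders are Wiberg bond orders in the IAO basis and charges are IAO charges, at B3LYP-D3(BJ)/def2-SVP. How far has each bond travelled by the saddle point? Among the new bonds to carbon, C3-O1 has covered 36% of the way to its product bond order at the transition state, and C6-O1 has covered 27% of the way to its product bond order. For the peroxide link, O1-O4 has covered 47% of the way to its product bond order. On the hydrogen's side, O1-H1 has covered 11% of the way to its product bond order, and H1-O2 has covered 15% of the way to its product bond order. The several forming and breaking bonds have made 27% of their change in bond order on average. The blind forecast that the transition state would be early holds: this is an early transition state.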